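The question: follow the reaction `[H]/N=C(/[N:6]=[N:7]/[H])[CH:3]([NH2:1])[CH2:5]O>>[H]/N=C([N:6]([NH2:7])[CH2:5]O)\[CH:3]=[N:1]\[H]` along its path, bond by bond, and say where the transition state lies and how high it stands.

The bonds change in a ring of six reacting atoms: N1, H1, N7, N6, C5 and C3, in that sequence around the ring. In the reactant `[H]/[N:7]=[N:6]/C(=N/[H])[CH:3]([NH2:1])[CH2:5]O`, C3 carries both N1, an amino nitrogen, and C5, the methylene carbon with the hydroxyl group. C3 is also bonded to the imine carbon, which carries N6, and N6 is doubly bonded to N7. H1 sits on N1. In the product `[H]/[N:1]=[CH:3]/C(=N\[H])[N:6]([NH2:7])[CH2:5]O`, C5 sits on N6, the former H1 sits on N7, and C3 is doubly bonded to N1. The hydroxyl group stays on C5, and N6 ends with three single bonds, to N7, C5 and the imine carbon. Two bonds form, C5-N6 and N7-H1. Two bonds break, C3-C5 and N1-H1. C3-N1 rises to a double bond and N6-N7 drops to a single bond. The hydroxymethyl group thus passes from C3 to N6, and H1 passes from N1 to N7, so that N1 becomes an imine nitrogen and N7 an amino nitrogen.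

Unless something else is named, an energy here is an electronic energy at B3LYP-D3(BJ)/def2-SVP in the gas phase, and a barrier is counted from the minimum at the reactant end of the path. By bond order is meant the Wiberg bond order in the IAO basis, by charge the IAO charge.

The atoms to watch on the climb are C5 and its two partners, C3 and N6: at 50% of the stretch of the path in which the bonds change the electronic energy at B3LYP-D3(BJ)/def2-SVP in the gas phase is 57.2 kcal/mol above the minimum at the reactant end of the path, with N7-H1 at 1.74 Å (bond order 0.14), C5-N6 at 2.36 Å (0.21), N1-H1 at 1.05 Å (0.75), C3-C5 at 2.65 Å (0.19).

Do the bonds change together or one after the other? Along the path C3-C5 changes before C5-N6, and along the path C3-C5 changes before N1-H1. C3-C5 reaches half of its change at 27% of the stretch of the path in which the bonds change, and C5-N6 reaches half of its change at 70% of that stretch. On H1, along the path N1-H1 and N7-H1 change together. The path has a single stage.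

Where does the transition state lie? The transition state lies at 60% of the stretch of the path in which the bonds change. How far have the bond changes come there? Judged by how far the bond changes have come at the transition state, 42% on average (under 40% early, over 60% late), the transition state is central; the per cent of the stretch says where it lies on the way, which is another measure. Which of the breaking bonds has come further at the transition state? At the transition state, C3-C5 is further along than N1-H1, and N1-H1 and N7-H1 are about equally far along at the transition state. How high does the transition state stand? The calculation gives a 58.2 kcal/mol barrier in electronic energy above the minimum at the reactant end of the path at B3LYP-D3(BJ)/def2-SVP in the gas phase. Beside it stands a 73.2 kcal/mol barrier in electronic energy above the minimum at the reactant end of the path at ωB97M-V/def2-TZVP//B3LYP-D3(BJ)/def2-SVP in the gas phase.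

Beyond the transition state, the atoms to watch are H1 and its two partners, N1 and N7: at 75% of the stretch of the path in which the bonds change the electronic energy at B3LYP-D3(BJ)/def2-SVP in the gas phase is 45.6 kcal/mol above the minimum at the reactant end of the path, with N7-H1 at 1.11 Å (bond order 0.66), C5-N6 at 2.07 Å (0.55), N1-H1 at 1.46 Å (0.24), C3-C5 at 2.81 Å (0.02). The point at 75% of that stretch is not the path's end: its energy stands 55.7 kcal/mol above the minimum at the product end of the path. The step has a reaction energy in electronic energy between the minima at the two ends of the path at B3LYP-D3(BJ)/def2-SVP in the gas phase that comes to -10.1 kcal/mol.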